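Which bonds change in the step `CS[C:2](=[S:9])[O:4][C:6](C)(C)[CH:7](C)C>>CS[C:2]([SH:9])=[O:4].C[C:6](C)=[C:7](C)C`, and what barrier does the calculation give for it?

In the reactant `CS[C:2](=[S:9])[O:4][C:6](C)(C)[CH:7](C)C`, C2 bears three groups: the methylthio group, the thione sulfur S9 by a double bond, and O4 by a single bond. O4 links C2 to C6, a carbon that carries two methyl groups and C7 besides. C7 in turn carries two methyl groups and H7, its one hydrogen. S9 bears no hydrogen and is bonded to C2 alone. The two methyl groups on C6 hold hydrogens of their own; the hydrogen that changes place in this step is H7.

As drawn, from left to right, this step is a Chugaev elimination.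

H7 passes from carbon to sulfur: H7-S9 forms and H7-C7 breaks. C6-O4 breaks as well, and this separates the carbon skeleton from the sulfur-bearing part, leaving two molecules. C7-C6 rises to a double bond. O4-C2 rises to a double bond, and C2-S9 drops to a single bond. The bond from C2 to the methylthio group stands outside these changes, and so do the bonds to the four methyl groups on C6 and C7. At the saddle point the reacting atoms S9, C2, O4, C6, C7 and H7 form a ring of six atoms. Two molecules result: `CS[C:2]([SH:9])=[O:4]`, in which S9 now bears the former H7, and `C[C:6](C)=[C:7](C)C`, in which C6 and C7 each bear two methyl groups and nothing else beyond each other.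

Electronic energies in the gas phase, barriers from the reactant at its lowest located minimum; both levels on geometries from B3LYP-D3(BJ)/def2-SVP. 28.1 kcal/mol at B3LYP-D3(BJ)/def2-SVP, 33.9 kcal/mol at ωB97M-V/def2-TZVP: this step's barrier moves by +5.8 kcal/mol between the two. Its class, 94 steps computed alike, has a median of +6.1 kcal/mol for that change, with eight of ten from +5.3 kcal/mol to +7.6 kcal/mol: this step lies inside that span. The barrier at B3LYP-D3(BJ)/def2-SVP with the class's median added came within 1.5 kcal/mol of the barrier at ωB97M-V/def2-TZVP in eight of ten or more of these steps: allow for as much on a next step of the class. This step's own sum, 34.2 kcal/mol, misses its barrier at ωB97M-V/def2-TZVP by 0.3 kcal/mol: within the allowance; taken as it is, the barrier at B3LYP-D3(BJ)/def2-SVP misses that at ωB97M-V/def2-TZVP by 5.8 kcal/mol; this step is one of the 94 steps counted.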